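I start with the drawing: `CCO/[C:4](=[CH:5]/[CH-:3][N+:9](C)=[CH2:10])[CH3:2]>>CCO[C:4](/[CH:5]=[CH:3]\[N:9](C)[CH3:10])=[CH2:2]`. On the left, C2 is a methyl group on C4, and C4 also carries the ethoxy group. C4 is double-bonded to C5. C5 is joined to C3, the carbon with the formal minus charge. C3 sits on N9, the nitrogen with the formal plus charge. N9 carries a methyl group and is double-bonded to the methylene end, C10.

Now the right side. H2 has left C2 and sits on C10. So H2-C2 breaks and H2-C10 forms. C2-C4 rises to a double bond, and so does C5-C3. C4-C5 drops to a single bond, and so does N9-C10. The formal charges are gone.

The step drawn here, read from left to right, is a [1,6] shift of hydrogen from a methyl group, cis to the dipole on the far carbon of the vinyl group, to the methylene end of a vinyl azomethine ylide, giving an N-methyl-1-aminodiene.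

The saddle point and the minima on both sides were optimised at B3LYP-D3(BJ)/def2-SVP. Every other level is a single point on those geometries. How high is the barrier? How much energy lies between the two minima? How far do these numbers differ from level to level?

I take the geometry's own level as my base. Here the level is B3LYP-D3(BJ)/def2-SVP in the gas phase, energies are told in electronic energy and a barrier is measured from the minimum at the reactant end of the path, save where something else is named. The step has a 3.9 kcal/mol barrier in electronic energy above the minimum at the reactant end of the path at B3LYP-D3(BJ)/def2-SVP in the gas phase. Beside it stands a reaction energy of -22.0 kcal/mol in electronic energy between the minima at the two ends of the path at B3LYP-D3(BJ)/def2-SVP in the gas phase.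

Now I go through the single points, one at a time. The opening one brings a 4.3 kcal/mol barrier in electronic energy above the minimum at the reactant end of the path at B3LYP/6-31G(d)//B3LYP-D3(BJ)/def2-SVP in the gas phase. The whole step carries a reaction energy of -23.6 kcal/mol in electronic energy between the minima at the two ends of the path at B3LYP/6-31G(d)//B3LYP-D3(BJ)/def2-SVP in the gas phase. In electronic energy in the gas phase, the change from B3LYP-D3(BJ)/def2-SVP to B3LYP/6-31G(d)//B3LYP-D3(BJ)/def2-SVP moves the barrier, counted from the minimum at the reactant end of the path, by 0.4 kcal/mol: the two values count as about the same.

I turn to the next name on my list. Here I read a 4.5 kcal/mol barrier in electronic energy above the minimum at the reactant end of the path at PBE0-D3(BJ)/def2-TZVP//B3LYP-D3(BJ)/def2-SVP in the gas phase. The two ends of the step lie apart by a reaction energy of -21.3 kcal/mol in electronic energy between the minima at the two ends of the path at PBE0-D3(BJ)/def2-TZVP//B3LYP-D3(BJ)/def2-SVP in the gas phase. In electronic energy in the gas phase, the change from B3LYP-D3(BJ)/def2-SVP to PBE0-D3(BJ)/def2-TZVP//B3LYP-D3(BJ)/def2-SVP moves the barrier, counted from the minimum at the reactant end of the path, by 0.6 kcal/mol: the two values count as about the same.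

Now a pair: two levels with one functional and two basis sets. I take the one with the Pople basis set. It yields a 6.9 kcal/mol barrier in electronic energy above the minimum at the reactant end of the path at M06-2X/6-311+G(d,p)//B3LYP-D3(BJ)/def2-SVP in the gas phase. With it comes a reaction energy of -24.2 kcal/mol in electronic energy between the minima at the two ends of the path at M06-2X/6-311+G(d,p)//B3LYP-D3(BJ)/def2-SVP in the gas phase. In electronic energy in the gas phase, the change from B3LYP-D3(BJ)/def2-SVP to M06-2X/6-311+G(d,p)//B3LYP-D3(BJ)/def2-SVP raises the barrier, counted from the minimum at the reactant end of the path, by 3.0 kcal/mol.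

Then its partner in the pair. The step now has a 7.3 kcal/mol barrier in electronic energy above the minimum at the reactant end of the path at M06-2X/def2-TZVP//B3LYP-D3(BJ)/def2-SVP in the gas phase. Beside that stands a reaction energy of -24.0 kcal/mol in electronic energy between the minima at the two ends of the path at M06-2X/def2-TZVP//B3LYP-D3(BJ)/def2-SVP in the gas phase. In electronic energy in the gas phase, the change from B3LYP-D3(BJ)/def2-SVP to M06-2X/def2-TZVP//B3LYP-D3(BJ)/def2-SVP raises the barrier, counted from the minimum at the reactant end of the path, by 3.4 kcal/mol.

One level remains on my list. The calculation gives a 4.3 kcal/mol barrier in electronic energy above the minimum at the reactant end of the path at ωB97X-D/def2-SVP//B3LYP-D3(BJ)/def2-SVP in the gas phase. The whole step carries a reaction energy of -25.1 kcal/mol in electronic energy between the minima at the two ends of the path at ωB97X-D/def2-SVP//B3LYP-D3(BJ)/def2-SVP in the gas phase. In electronic energy in the gas phase, the change from B3LYP-D3(BJ)/def2-SVP to ωB97X-D/def2-SVP//B3LYP-D3(BJ)/def2-SVP moves the barrier, counted from the minimum at the reactant end of the path, by 0.4 kcal/mol: the two values count as about the same.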